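A: Start with `Clc1ccccc1/[CH:3]=[CH:9]/[O:6][CH2:7][CH:2]=[CH2:5]`. C3 carries the ortho-chlorophenyl ring and is drawn with a double bond to C9. C9 is bonded to the ether oxygen O6, and O6 to the methylene C7. Behind C7 come C2 and the terminal methylene C5.

B: And the product?

A: `Clc1ccccc1[C@H:3]([CH2:5][CH:2]=[CH2:7])[CH:9]=[O:6]`. C3 keeps the aryl ring and is a stereocentre there, C9 and O6 make up an aldehyde group, and the allyl chain hangs on C3 through C5.

B: Then the list of changes can be read off. C3-C5 forms. O6-C7 breaks. C9-O6 rises to a double bond, and so does C7-C2. C3-C9 drops to a single bond, and C2-C5 as well.

A: Yes. The reacting atoms C3, C9, O6, C7, C2 and C5 close a ring of six at the transition state, and its shape is a chair.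

B: What would somebody say who had the drawings alone?

A: A forecaster tried that. The forecaster reasoned that the aryl ring on C3 would make the contact to C5 form later. It thought that the lone pairs on O6 would push the cleavage at C7 along, so the breaking should come before the forming.

B: Yet without an intermediate?

A: The forecaster pictured both changes inside a single event with one transition state, so one stage was expected. Overall it judged the changes fairly synchronous, so the transition state should sit in the middle of the path. For the barrier the forecaster thought of an aryl-substituted ether of this kind with this functional, and it guessed a value from that.

B: Now the calculation. What are the conventions?

A: For everything that comes next, the level is B3LYP-D3(BJ)/def2-SVP in the gas phase and the energies are given in electronic energy, unless something else is named; a barrier is counted from the minimum at the reactant end of the path. As to how the bonds are gauged, the bond orders are of Wiberg's kind, in the IAO basis.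

B: Then take me to the top of the profile and look at the two bonds across the ring.

A: There, at 39% of the stretch of the path in which the bonds change the electronic energy at B3LYP-D3(BJ)/def2-SVP in the gas phase is 24.3 kcal/mol above the minimum at the reactant end of the path, with C3-C5 at 2.40 Å (bond order 0.27), O6-C7 at 1.98 Å (0.39).

B: So that is the saddle point?

A: The transition state lies at 39% of the stretch of the path in which the bonds change. On its place among the bond changes: the blind forecast that the transition state would be central holds: judged by how far the bond changes have come, the transition state is central.

B: Which of the two bonds has the greater progress at that spot?

A: At the transition state, O6-C7 is further along than C3-C5. The midpoints can be named too: O6-C7 reaches half of its change at 34% of the stretch of the path in which the bonds change, and C3-C5 reaches half of its change at 58% of that stretch.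

B: And the sequence along the whole way?

A: The blind forecast that O6-C7 would change before C3-C5 along the path holds: along the path O6-C7 changes before C3-C5.

B: Go on toward the aldehyde. What do the new contact and the old ether link look like on the product side?

A: On that side, at 75% of the stretch of the path in which the bonds change the electronic energy at B3LYP-D3(BJ)/def2-SVP in the gas phase is 12.9 kcal/mol above the minimum at the reactant end of the path, with C3-C5 at 1.97 Å (bond order 0.69), O6-C7 at 2.35 Å (0.08).

B: Is there any resting place between the two ends?

A: Regarding the profile's form, the blind forecast that the path would run in one stage holds: the path runs in one stage.

B: How high is the climb, then?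

A: The optimised path has a barrier in electronic energy above the minimum at the reactant end of the path at B3LYP-D3(BJ)/def2-SVP in the gas phase that comes to 24.3 kcal/mol. Single points on the same geometries yield a barrier in electronic energy above the minimum at the reactant end of the path at ωB97M-V/def2-TZVP//B3LYP-D3(BJ)/def2-SVP in the gas phase that comes to 30.4 kcal/mol.

B: And the value named in advance?

A: For the height, the blind forecast of 26.0 kcal/mol for the barrier in electronic energy above the minimum at the reactant end of the path at B3LYP-D3(BJ)/def2-SVP in the gas phase lies 1.7 kcal/mol over the calculated value and counts as a hit.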